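Bonds to make and break, as drawn: `CC(N)[NH:6][C:3](=O)O.C=[CH:1]C>>C=[C:1](C)[C:3](=O)O.CC(N)[NH2:6]`. C3-C1 forms, N6-H1 forms, H1-C1 breaks and N6-C3 breaks. The class of this step gathers steps that start from two molecules, drawn from a public data set and recomputed at one level, in each of which, as here, a carbon-carbon bond forms, a hydrogen-nitrogen bond forms, a carbon-hydrogen bond breaks and a carbon-nitrogen bond breaks. The sorting looks at the changing bonds and at which of them share an atom, at nothing beyond in the molecules; the members hold up to 10 non-hydrogen atoms.

The first molecule is a carbamic acid. C3 is its carbonyl carbon, with a double bond to one oxygen, a single bond to a hydroxyl oxygen and its third bond to N6. N6 bears C3, one hydrogen of its own, and a carbon that carries a methyl group, an amino group and a hydrogen. The second molecule is propene, and C1 is its middle carbon. C1 has a double bond to the terminal methylene carbon, a single bond to the methyl group, and H1 as its one hydrogen. As drawn, C3 and C1 each have three neighbours, and each of them is joined to one of its neighbours by a double bond. At the saddle point the reacting atoms C1, H1, N6 and C3 form a ring of four atoms. New in the products is the bond from C1 to the carbonyl carbon C3, which gives methacrylic acid with a carboxyl group on C1, and the new hydrogen (the former H1) on N6, which turns N6 into an amino group and gives a carbon bearing two amino groups.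

One level throughout, B3LYP-D3(BJ)/def2-SVP, gas phase, geometries and harmonic frequencies included; in this class two molecules meet at the saddle point; each barrier is taken from the separated molecules. At absolute zero the vibrations still hold energy, the zero-point energy; its change up to the saddle point corrects the electronic barrier. -2.6 kcal/mol: that is the correction of this step, whose barrier is 75.8 kcal/mol in electronic energy and 73.2 kcal/mol with zero-point energy. Among 130 steps of this class the correction runs from -2.6 kcal/mol to -0.4 kcal/mol in four cases of five, with -1.6 kcal/mol as its median; the step told here lies at the lower end of that range. With 1.6 kcal/mol taken off, the electronic barrier met the barrier with zero-point energy within 1.2 kcal/mol in at least four of five counted steps; the same serves for a further step of the class. 75.8 kcal/mol less 1.6 kcal/mol leaves 74.2 kcal/mol; computed: 73.2 kcal/mol; the gap, 1.0 kcal/mol, lies inside the margin.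

How often such an estimate holds was counted on some computed cases of the class; for further cases it may hold less often.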